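`CCC(CC)[S@@H+:2][SiH2-:4]`

Begin with the atoms around the hydrogen that moves. S2 is bound to a carbon that bears one hydrogen and two ethyl groups; S2 also holds H2 and is bound to Si4, and it is drawn with a formal positive charge. Si4 is drawn with a formal negative charge. It carries two hydrogens of its own and has no carbon attached. The step as drawn is `CCC(CC)[S@@H+:2][SiH2-:4]>>CCC(CC)[S:2][SiH3:4]`.

As drawn, from left to right, this step is a shift of a hydrogen from sulfur to silicon in the Lewis adduct of a silylene with a single thiol molecule, the second half of the insertion into the S-H bond, computed in the gas phase.

Which bonds have to change? Si4-H2 forms and S2-H2 breaks, in the same step. H2 is the only hydrogen on S2, and it moves between two atoms that are already bonded to each other. In the product, S2 carries the carbon group and Si4, Si4 carries three hydrogens, and neither atom has a formal charge.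

What do the two bonds to H2 look like at the saddle point? The two ends of the path have S2-H2 measuring 1.35 Å at the reactant end of the path and Si4-H2 measuring 1.49 Å at the product end of the path. The optimised transition state has lengths of 1.65 Å for Si4-H2 and 1.62 Å for S2-H2 at the transition state.

Two measures come next: by bond order is meant the Wiberg bond order in the IAO basis, by charge the IAO charge, at B3LYP-D3(BJ)/def2-SVP. How far has each bond come? The saddle point carries a bond order of 0.54 for Si4-H2 at the transition state and a bond order of 0.44 for S2-H2. Si4-H2 has made 58% of its change in bond order, and S2-H2 has made 57% of its change in bond order. Si4-H2 and S2-H2 are about equally far along at the transition state, with a synchronicity of 0.99 at the transition state.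

Where does this saddle point lie between reactant and product? On average the two forming and breaking bonds stand at 57% of their change in bond order at the transition state, and this is a central transition state. The path has a single stage.

What becomes of the formal charges drawn on S2 and Si4 on the way there? The calculation places -0.07 e on Si4 at the reactant end of the path and 0.18 e on S2. Its transition state has 0.17 e on Si4 at the transition state and -0.06 e on S2.

How high is the climb to this structure? Unless something else is named, barriers are counted from the reactant at its lowest located minimum and given in electronic energy, in the gas phase, at ωB97M-V/def2-TZVP//B3LYP-D3(BJ)/def2-SVP. The shift of H2 from S2 to Si4 has a barrier that comes to 20.0 kcal/mol in electronic energy above the reactant at its lowest located minimum at ωB97M-V/def2-TZVP//B3LYP-D3(BJ)/def2-SVP in the gas phase.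

Where does the step end? The path finishes at `CCC(CC)S[SiH3]`, with a -43.5 kcal/mol reaction energy in electronic energy between the reactant and the product, each at its lowest located minimum at ωB97M-V/def2-TZVP//B3LYP-D3(BJ)/def2-SVP in the gas phase.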